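The structure in question is this: `CC(C)[C@H]1CC[C@@H](O[CH2:9][C@@H:6]2[N:4]([C:5](=O)[CH3:3])[CH2:1][CH2:8][CH2:2][C@@H:10]2[N:7](C)S(C)(=O)=O)CC1`. Start at the isopropyl group at the far end of the drawing. It is bonded to a cyclohexane ring, and the ring carbon opposite it carries an ether oxygen. That oxygen leads to the methylene carbon C9, and C9 is bonded to C6 of the second ring. The atoms of this second ring run C1-C8-C2-C10-C6-N4, with N4 bonded back to C1. N4 bears an acetyl group, made up of the carbonyl carbon C5, its oxygen and the methyl carbon C3. C10, the ring neighbour of C6, bears N7, which carries a methyl group and a methanesulfonyl group. The ring atoms listed here are the moving part. The step is a piperidine ring leaving its chair. The chair is the one in which N7 on C10 is axial and C9 on C6 is equatorial. The path starts from this chair, which need not be the lower one. A neural network potential, OrbMol v2, supplied both geometries and energies.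

The forecaster, given only the drawing and the motion, began at N4, reasoning that the acetyl group kept this nitrogen almost flat and held the carbonyl plane near the mean plane of the ring. That made the starting chair awkward in the forecaster's view, for the equatorial C9 on C6 lay almost in that plane and pressed against the acetyl oxygen or the C3 methyl, depending on the amide rotamer. N7, with its bulky sulfonamide, added a contact across the ring with the axial hydrogen on C8, though it stayed gauche to C9, and the forecaster judged this chair already strained rather than relaxed. Leaving it, the forecaster reasoned, should twist the C9-C6-N4-C5 relationship, carry C9 towards a pseudo-axial place and let N7 swing outward, paying back part of the cost of losing the chair. The long ether arm and the sulfonamide might also find weak contacts in the isolated molecule, which would slightly help the compact twisted form. Starting from the usual price for a plain ring of this size, the forecaster took something off for the flat nitrogen, which eased torsion around N4, and credited released strain fully to the end form but only partly to the crest, where the clash was only partly relieved. The forecaster concluded that the end form stayed modestly above the start and that the barrier came in a little under that of a plain ring.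

What does the ring do along the path? The ring starts as a chair and ends as a twist-boat. The potential's training target was ωB97M-V/def2-TZVPD, which it reproduces approximately. The ring's puckering amplitude moves from 0.55 Å through 0.56 Å at the saddle point to 0.78 Å. Does N4 change its geometry along the way? The angle sum at N4 moves from about 360° through 360° at the saddle point to about 360°. The departure from flat about C5-N4 measures about 0° at the saddle point. How much energy does the step take? The scale is gas-phase electronic energy, and a barrier counts from the starting form. The calculation finds a barrier of 7.7 kcal/mol. Only one starting conformer was followed. For the barrier the guess was 8.5 kcal/mol, 0.8 kcal/mol too high. Counted from the start, the final form is 1.1 kcal/mol higher. The same profile yields 6.6 kcal/mol for the reverse step. For end minus start the guess was 3.0 kcal/mol, 1.9 kcal/mol too high. This is the first leg of a ring inversion; the way on to the other chair was not computed.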